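`C=C[N:4]=[N+:5]=[N-:9].COC[C:6]1=[CH:7]CCC1`

The reacting atoms form a ring of five atoms, N4, N5, N9, C6 and C7, and we write down the reaction that closes it: `C=C[N:4]=[N+:5]=[N-:9].COC[C:6]1=[CH:7]CCC1>>C=C[N:4]1[N:5]=[N:9][C@@:6]2(COC)CCC[C@@H:7]12`. The step drawn here, read from left to right, is a 1,3-dipolar cycloaddition of an azide to an alkene. Let us walk round that ring slowly and see who brings what. Three of its atoms come from the azide `C=C[N:4]=[N+:5]=[N-:9]`: N4 carries the vinyl group, N5 stands in the middle with a formal plus charge, and N9 is the terminal nitrogen with a formal minus charge. The other two come from `COC[C:6]1=[CH:7]CCC1`, a cyclopentene with a methoxymethyl group on one alkene carbon. That carbon is C6, and C7 is its partner in the double bond, carrying a hydrogen.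

Now we read the drawing for the bonds. N4-C7 forms, and N9-C6 forms. Those are the two new bonds, and they close the ring. C7-C6 drops to a single bond, and N4-N5 drops to a single bond. N5-N9 is drawn double on both sides of the arrow. On the right, in `C=C[N:4]1[N:5]=[N:9][C@@:6]2(COC)CCC[C@@H:7]12`, the formal charges are gone. N4 has three neighbours, namely N5, C7 and the vinyl carbon, and C6 has four: N9, C7, the methoxymethyl carbon and a ring carbon. C6 and C7 are now shared by two rings.

What stays open is how the path runs between the two sides of that arrow, and to follow it we need two conventions on the board. For the energies, unless something else is named, an energy here is an electronic energy at B3LYP-D3(BJ)/def2-SVP in the gas phase and a barrier is counted from the complex of the two partners. For the bonds, the charges are IAO charges and the bond orders are of Wiberg's kind, in the IAO basis.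

We put our eye on N4 and C7, and on N9 and C6, the atom pairs of the two new bonds. 26% of the way along the stretch of the path in which the bonds change, the electronic energy at B3LYP-D3(BJ)/def2-SVP in the gas phase lies 15.4 kcal/mol above the complex of the two partners; N4-C7 measures 2.35 Å (bond order 0.16), N9-C6 measures 2.31 Å (0.18).

Where does the transition state lie? The transition state lies at 40% of the stretch of the path in which the bonds change. How high does it stand? Here the calculation finds a 16.9 kcal/mol barrier in electronic energy above the complex of the two partners at B3LYP-D3(BJ)/def2-SVP in the gas phase. Beside it stands a 22.2 kcal/mol barrier in electronic energy above the complex of the two partners at ωB97M-V/def2-TZVP//B3LYP-D3(BJ)/def2-SVP in the gas phase. Is this transition state early or late? Early or late is judged here by the bond orders: on average the two forming bonds have come 32% of their way at the transition state (early under 40%, late over 60%), which makes it early; the place on the way, in per cent of the stretch, is a second measure. Along the path the bonds change in one stage.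

Then we look at N4-C7 and N9-C6 once more. 76% of the way along the stretch of the path in which the bonds change, the electronic energy at B3LYP-D3(BJ)/def2-SVP in the gas phase lies 2.9 kcal/mol above the complex of the two partners; N4-C7 measures 1.86 Å (bond order 0.69), N9-C6 measures 1.74 Å (0.77). Mind you, the point at 76% of that stretch is not the path's end: its energy stands 28.5 kcal/mol above the minimum at the product end of the path. The calculation gives the step a reaction energy of -25.6 kcal/mol in electronic energy between the minima at the two ends of the path at B3LYP-D3(BJ)/def2-SVP in the gas phase.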